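Two bonds have to be made in `N#C[C:9]([CH:2]=[CH2:6])=[CH2:4].N#C[CH:8]=[CH2:3]>>N#C[C:9]1=[CH:2][CH2:6][CH2:3][C@H:8](C#N)[CH2:4]1`: C6-C3 forms and C4-C8 forms. C6-C2 drops to a single bond, C9-C4 drops to a single bond, and C3-C8 drops to a single bond. C2-C9 rises to a double bond. C6 and C4 are the methylene ends of the diene `[CH2:6]=[CH:2][C:9](=[CH2:4])C#N`, and C3 is the methylene end of `[CH2:3]=[CH:8]C#N`. C9 and C8 each carry a cyano group. The two new bonds close a six-membered ring. The saddle point on this path is the exo one, with the cyano group on C8 as the reference, and its reacting atoms form a ring of six.

The step drawn here, read from left to right, is a Diels-Alder reaction.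

What number is the barrier of that saddle point? In which kind of energy is it quoted, and from which zero? How far does it move with the level of theory, and how far with a solvent?

A starting convention settles the first two questions. What follows is electronic energy at ωB97M-V/def2-TZVP on geometries from B3LYP-D3(BJ)/def2-SVP in the gas phase, with each barrier counted from the separated molecules, wherever nothing else is named. On that footing the step faces a barrier of 19.0 kcal/mol in electronic energy above the separated molecules at ωB97M-V/def2-TZVP//B3LYP-D3(BJ)/def2-SVP in the gas phase.

What becomes of this number once the energy is more than the bare electronic one? Zero-point energy is the energy of vibration that a molecule keeps even in its lowest state. With that term the step faces a barrier of 20.9 kcal/mol in electronic energy with zero-point energy above the separated molecules at ωB97M-V/def2-TZVP//B3LYP-D3(BJ)/def2-SVP in the gas phase. The next kind of energy brings a barrier of 20.0 kcal/mol in enthalpy above the separated molecules at ωB97M-V/def2-TZVP//B3LYP-D3(BJ)/def2-SVP in the gas phase. The one after it brings a barrier of 33.4 kcal/mol in free energy (harmonic, 1 atm) above the separated molecules at ωB97M-V/def2-TZVP//B3LYP-D3(BJ)/def2-SVP in the gas phase.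

What do the low modes and the standard state do to that last figure? The treatment of the low modes leads to a barrier of 33.9 kcal/mol in free energy (low modes after Grimme, 1 atm) above the separated molecules at ωB97M-V/def2-TZVP//B3LYP-D3(BJ)/def2-SVP in the gas phase. The change of standard state leads to a barrier of 31.5 kcal/mol in free energy (harmonic, 1 M) above the separated molecules at ωB97M-V/def2-TZVP//B3LYP-D3(BJ)/def2-SVP in the gas phase. Both changes in one number give a barrier of 32.0 kcal/mol in free energy (low modes after Grimme, 1 M) above the separated molecules at ωB97M-V/def2-TZVP//B3LYP-D3(BJ)/def2-SVP in the gas phase.

And the level of theory, with the geometries left untouched? Level after level on the same structures (the saddle point and the minima on both sides, from B3LYP-D3(BJ)/def2-SVP), the barrier in electronic energy above the separated molecules in the gas phase reads 12.6 kcal/mol at B3LYP-D3(BJ)/def2-SVP, 12.5 kcal/mol at PBE0-D3(BJ)/def2-TZVP, 19.2 kcal/mol at ωB97X-D/def2-TZVP and 19.0 kcal/mol at ωB97M-V/def2-TZVP.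

Each other level can also be set against the one that made the geometries. With B3LYP-D3(BJ)/def2-SVP as the reference, PBE0-D3(BJ)/def2-TZVP//B3LYP-D3(BJ)/def2-SVP moves the barrier, counted from the separated molecules, by no more than 0.1 kcal/mol, in electronic energy in the gas phase: the two values count as about the same. In the second comparison, with B3LYP-D3(BJ)/def2-SVP as the reference, ωB97X-D/def2-TZVP//B3LYP-D3(BJ)/def2-SVP gives a barrier, counted from the separated molecules, that is 6.6 kcal/mol higher, in electronic energy in the gas phase.

What does a surrounding continuum do to the step? For the first solvent, the barrier, counted from the separated molecules, moves by 0.5 kcal/mol on the way from the gas phase into a conductor-like polarizable continuum model of toluene, at B3LYP-D3(BJ)/def2-SVP, in electronic energy: the two values count as about the same, and the barrier, counted from the separated molecules, moves by 0.9 kcal/mol on the way from the gas phase into the SMD (solvation model based on density) continuum model of toluene, at B3LYP-D3(BJ)/def2-SVP, in electronic energy: the two values count as about the same. For the second solvent, the barrier, counted from the separated molecules, moves by 0.9 kcal/mol on the way from the gas phase into a conductor-like polarizable continuum model of acetonitrile, at B3LYP-D3(BJ)/def2-SVP, in electronic energy: the two values count as about the same, and the barrier, counted from the separated molecules, falls by 2.1 kcal/mol on the way from the gas phase into the SMD (solvation model based on density) continuum model of acetonitrile, at B3LYP-D3(BJ)/def2-SVP, in electronic energy.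

Where does the step lead, once the ring of `N#CC1=CCC[C@H](C#N)C1` is closed? The path has a reaction energy of -39.2 kcal/mol in electronic energy between the minima at the two ends of the path at B3LYP-D3(BJ)/def2-SVP in the gas phase. The step shows a reaction energy of -40.8 kcal/mol in electronic energy between the minima at the two ends of the path at ωB97M-V/def2-TZVP//B3LYP-D3(BJ)/def2-SVP in the gas phase.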